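In `C[C@@:4]1(c2cccc(F)c2)[CH:2]=[CH:7][O:3]1>>C/[C:4](c1cccc(F)c1)=[CH:2]/[CH:7]=[O:3]`, a methyl group and a meta-fluorophenyl group both sit on C4, which carries no hydrogen; its neighbour C2 and the next carbon C7 each carry one hydrogen, and O3 is bonded to C4 and C7 and to nothing else. The step drawn here, read from left to right, is a four-electron ring opening of a 2H-oxete. The reactant `C[C@@:4]1(c2cccc(F)c2)[CH:2]=[CH:7][O:3]1` is a four-membered ring of C4, C2, C7 and O3, with a double bond between C2 and C7 and a stereocentre at C4. The product `C/[C:4](=[CH:2]/[CH:7]=[O:3])c1cccc(F)c1` is an open-chain unsaturated aldehyde in which C7 is the aldehyde carbon. O3-C4 breaks. O3-C7 rises to a double bond, which is the carbonyl group of the aldehyde. C7-C2 drops to a single bond. C2-C4 rises to a double bond, and C4 is no longer a stereocentre. This double bond is drawn with C7 trans to the methyl group and cis to the meta-fluorophenyl group. Barriers are heights above the reactant at its lowest located minimum; the barriers told here are electronic energies, all at B3LYP-D3(BJ)/def2-SVP; a solvent model enters by single points alone, on the geometries optimised in the gas phase. This step's barrier is 21.9 kcal/mol in the gas phase and 20.7 kcal/mol in a conductor-like polarizable continuum model of toluene, a shift of -1.2 kcal/mol with the change of medium. With 318 steps of this class counted, a median shift of -0.9 kcal/mol is found, and a span of -1.3 kcal/mol to -0.4 kcal/mol for eight of ten; this step is one of the counted; it lies within that span. For a further step that belongs to this class, the class's rule gives that step's barrier in the conductor-like model of toluene as the one in the gas phase less 0.9 kcal/mol, the margin being 0.5 kcal/mol, the span's greatest distance from the median; the margin takes up the spread of the shift: how near a continuum model comes to a real solvent is another matter; with 0.5 kcal/mol of margin on 0.9 kcal/mol, eight cases of ten share the sign of the shift, while its size runs from -1.3 kcal/mol to -0.4 kcal/mol. Worked through for this step, 21.9 kcal/mol less 0.9 kcal/mol equals 21.0 kcal/mol; the calculation in the conductor-like model of toluene gives 20.7 kcal/mol; the gap, 0.3 kcal/mol, lies inside the margin; had nothing been taken off, 1.2 kcal/mol would lie between the two.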